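The thing I check before anything else is what sits on the reacting atoms. In `[N-:3]=[N+:7]=[O:9].CCCC[C:2]#[CH:4]>>CCCC[c:2]1[n:3][n:7][o:9][cH:4]1`, the alkyne carries a butyl chain on C2 and a lone hydrogen on C4, so the two ends of the triple bond differ as drawn. The other partner is a chain of three atoms: N3 at one end with a formal negative charge, N7 in the middle with a formal positive charge, and O9 at the other end. In the product, O9 is joined to C4 and N3 is joined to C2, and the butyl chain stays on C2. Two bonds form, O9-C4 and N3-C2. The product is a ring of five atoms with the butyl chain on one of its carbons.

As drawn, from left to right, this step is a 1,3-dipolar cycloaddition of nitrous oxide to an alkyne.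

How high is the barrier on the way to that ring? Is there one number for it, or does the number depend on where the count begins and on the method behind it? And what does a solvent do to it?

To put a figure on the climb, one convention comes in: unless something else is named, barriers are counted from the separated molecules and given in electronic energy, in the gas phase, at ωB97M-V/def2-TZVP//B3LYP-D3(BJ)/def2-SVP. For the climb to the saddle point, the calculation gives a barrier of 28.7 kcal/mol in electronic energy above the separated molecules at ωB97M-V/def2-TZVP//B3LYP-D3(BJ)/def2-SVP in the gas phase.

The count can begin elsewhere. The same saddle point then carries a barrier of 31.3 kcal/mol in electronic energy above the complex of the two partners at ωB97M-V/def2-TZVP//B3LYP-D3(BJ)/def2-SVP in the gas phase. And at the level that built the structures? Counted from the complex of the two partners the barrier in electronic energy at B3LYP-D3(BJ)/def2-SVP in the gas phase is 3.6 kcal/mol higher than counted from the separated molecules. Keep basis-set superposition in mind: with a double-zeta basis, partners that sit close use each other's basis functions, so the complex and the saddle point both come out a few kcal/mol too low relative to the separated molecules.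

Now I leave the structures alone and turn to the method. What does that choice do to the number? Level after level on the same structures (the saddle point and the minima on both sides, from B3LYP-D3(BJ)/def2-SVP), the barrier in electronic energy above the separated molecules in the gas phase reads 23.4 kcal/mol at B3LYP-D3(BJ)/def2-SVP, 21.4 kcal/mol at B3LYP-D3(BJ)/6-31G(d), 31.4 kcal/mol at ωB97X-D/def2-TZVP and 28.7 kcal/mol at ωB97M-V/def2-TZVP. Start with the swap of basis set: in electronic energy in the gas phase, the change from B3LYP-D3(BJ)/def2-SVP to B3LYP-D3(BJ)/6-31G(d)//B3LYP-D3(BJ)/def2-SVP lowers the barrier, counted from the separated molecules, by 2.0 kcal/mol. A swap of both functional and basis set comes next: in electronic energy in the gas phase, the change from B3LYP-D3(BJ)/def2-SVP to ωB97X-D/def2-TZVP//B3LYP-D3(BJ)/def2-SVP raises the barrier, counted from the separated molecules, by 8.0 kcal/mol.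

Solvent comes last. With acetonitrile as the medium, the barrier, counted from the separated molecules, rises by 1.8 kcal/mol on the way from the gas phase into a conductor-like polarizable continuum model of acetonitrile, at B3LYP-D3(BJ)/def2-SVP, in electronic energy. Acetonitrile has a second continuum treatment as well, where the barrier, counted from the separated molecules, moves by 0.6 kcal/mol on the way from the gas phase into the SMD (solvation model based on density) continuum model of acetonitrile, at B3LYP-D3(BJ)/def2-SVP, in electronic energy: the two values count as about the same. Toluene is the other medium on hand, and there the barrier, counted from the separated molecules, moves by 0.0 kcal/mol on the way from the gas phase into the SMD (solvation model based on density) continuum model of toluene, at B3LYP-D3(BJ)/def2-SVP, in electronic energy: the two values count as about the same.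

Where does the step lead? The step has a reaction energy of -40.0 kcal/mol in electronic energy between the minima at the two ends of the path at B3LYP-D3(BJ)/def2-SVP in the gas phase. The step shows a reaction energy of -41.5 kcal/mol in electronic energy between the minima at the two ends of the path at ωB97M-V/def2-TZVP//B3LYP-D3(BJ)/def2-SVP in the gas phase.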